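Which atoms make up the ring in which the bonds change? At the saddle point of `C/[N:7]=[C:8](N)/[C:2](N)=[CH:5]\N>>C[N:7]1[C:8](N)=[C:2](N)[C@H:5]1N` they are N7, C8, C2 and C5, a ring of four atoms.

A carbon-nitrogen bond forms, a carbon-carbon single bond becomes a double bond, a carbon-carbon double bond becomes a single bond and a carbon-nitrogen double bond becomes a single bond: this pattern the step shares with the other members of its class, steps that start from one molecule, all from a public data set, all recomputed at one level. The sorting looks at the changing bonds and at which of them share an atom, at nothing beyond in the molecule; the members hold up to 9 non-hydrogen atoms.

What is the starting molecule? It is an open chain with no ring. Along its backbone N7 carries a double bond to C8, C8 a single bond to C2, and C2 a double bond to C5.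

What sits at the reacting atoms? N7 bears a methyl group and no hydrogen. C8 and C2 each bear an amino group. C5 bears an amino group and one hydrogen. N7 and C5 are the two ends of the chain.

Which bonds change between these atoms? The two ends are joined: C5-N7 forms. C8-N7 drops to a single bond. C8-C2 rises to a double bond. C2-C5 drops to a single bond.

What is new in the product? It holds a four-membered ring, and the one double bond of that ring joins C8 to C2. N7 now bears three single bonds, to the methyl group, C8 and C5. C5 now bears N7, C2, its amino group and its hydrogen, and it is drawn as a stereocentre.

B3LYP-D3(BJ)/def2-SVP, gas phase, for energies, geometries and harmonic frequencies alike; in this class one molecule passes through the saddle point, and both barriers count from the minimum at the reactant end of the path. The energy that vibrations keep at absolute zero, the zero-point energy, differs between starting point and saddle point: that difference is added to the electronic barrier. In electronic energy the barrier is 50.6 kcal/mol, with zero-point energy 49.5 kcal/mol: this step's correction comes to -1.1 kcal/mol. 212 of this class's steps give a median correction of -1.3 kcal/mol; their middle four fifths span -2.0 kcal/mol to -0.8 kcal/mol; the step told here lies inside that range. On a further step of the class take 1.3 kcal/mol off the electronic barrier and keep a margin of 0.7 kcal/mol: that held in at least four of five counted steps. Here: 50.6 kcal/mol less 1.3 kcal/mol leaves 49.3 kcal/mol, against 49.5 kcal/mol computed: 0.2 kcal/mol apart, inside the margin.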